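`[CH:1]#[N+:4][CH2-:2].C[C:9](C)=[CH:6]C=O`

Let us start with the bonds. C1-C6 forms and C2-C9 forms, C1-N4 drops to a double bond, and C6-C9 drops to a single bond. The two molecules on the board are `[CH:1]#[N+:4][CH2-:2]` and `C[C:9](C)=[CH:6]C=O`, and what comes out is `C[C:9]1(C)[CH2:2][N:4]=[CH:1][C@H:6]1C=O`, a ring of five atoms that carries two methyl groups on C9 and the aldehyde group on C6. The transition state has the aldehyde C=O s-cis to the reacting C6-C9 double bond.

Now we ask what we mean when we say "the barrier" of this saddle point. How high is it, in which kind of energy, and counted from where? We fix a convention before any value goes on the board: energies are given in electronic energy at ωB97M-V/def2-TZVP//B3LYP-D3(BJ)/def2-SVP in the gas phase, unless something else is named, and a barrier is counted from the separated molecules.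

Under that convention we write down a barrier in electronic energy above the separated molecules at ωB97M-V/def2-TZVP//B3LYP-D3(BJ)/def2-SVP in the gas phase that comes to 5.9 kcal/mol. That is the bare value, and we walk on from it one kind of energy at a time. With the vibrations in their ground state included, we get a barrier in electronic energy with zero-point energy above the separated molecules at ωB97M-V/def2-TZVP//B3LYP-D3(BJ)/def2-SVP in the gas phase that comes to 7.8 kcal/mol. The thermal terms come next, and the calculation returns a barrier in enthalpy above the separated molecules at ωB97M-V/def2-TZVP//B3LYP-D3(BJ)/def2-SVP in the gas phase that comes to 6.8 kcal/mol.

What does the free energy do to the same saddle point? Here we find a barrier in free energy (harmonic, 1 atm) above the separated molecules at ωB97M-V/def2-TZVP//B3LYP-D3(BJ)/def2-SVP in the gas phase that comes to 20.2 kcal/mol. How much hangs on the treatment of the soft vibrations? With that treatment changed, the computed value is a barrier in free energy (low modes after Grimme, 1 atm) above the separated molecules at ωB97M-V/def2-TZVP//B3LYP-D3(BJ)/def2-SVP in the gas phase that comes to 20.4 kcal/mol.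

One choice remains within the free energy, the standard state. The standard state of a free energy for dissolved species is a fixed reference concentration of each species, in place of a fixed reference pressure of a gas. Written for that reference, the same saddle point has a barrier in free energy (low modes after Grimme, 1 M) above the separated molecules at ωB97M-V/def2-TZVP//B3LYP-D3(BJ)/def2-SVP in the gas phase that comes to 18.5 kcal/mol.

Now the other question, the starting point of the count. From where else can we count the same climb? For the second starting point we have a barrier in electronic energy above the complex of the two partners at ωB97M-V/def2-TZVP//B3LYP-D3(BJ)/def2-SVP in the gas phase that comes to 11.0 kcal/mol. For that starting point the calculation also yields a barrier in free energy (low modes after Grimme, 1 M) above the complex of the two partners at ωB97M-V/def2-TZVP//B3LYP-D3(BJ)/def2-SVP in the gas phase that comes to 13.9 kcal/mol. How far apart do the two zeros lie on the surface of the geometry optimisation itself? There, counted from the complex of the two partners the barrier in electronic energy at B3LYP-D3(BJ)/def2-SVP in the gas phase is 5.7 kcal/mol higher than counted from the separated molecules. The depth of the complex is no sharp number here: in a double-zeta basis close partners borrow each other's basis functions, and that lowers both the complex and the transition state by a few kcal/mol against the separated molecules.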